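`COC(=O)[C:10]1=[C:2](c2ccccc2F)[N:7](C)[C:4](=[O:8])[C:6]1=[O:9]>>COC(=O)[C:10](/[C:2](c1ccccc1F)=[N:7]/C)=[C:6]=[O:9].[C-:4]#[O+:8]`

`COC(=O)[C:10]1=[C:2](Oc2ccccc2)[N:7](C)[C:4](=[O:8])[C:6]1=[O:9]>>COC(=O)[C:10](/[C:2](Oc1ccccc1)=[N:7]/C)=[C:6]=[O:9].[C-:4]#[O+:8]`

As drawn, from left to right, either reaction is a loss of carbon monoxide from a pyrrole-2,3-dione to an imidoylketene.

In the 2-fluorophenyl member and the phenoxy member alike, the reactant contains a five-membered ring of four carbon atoms and one nitrogen atom. Around that ring, N7 carries a methyl group and is bonded to the carbonyl carbon C4, whose oxygen is O8. C4 is bonded to a second carbonyl carbon, C6, whose oxygen is O9. C6 is bonded to C10, which bears a methyl ester group, and C10 is joined by a double bond to C2, which is bonded to N7. In both members two bonds break, N7-C4 and C4-C6, and no new bond forms. C4 thereby leaves the ring and departs with O8 as carbon monoxide. N7-C2 rises to a double bond, C6-C10 rises to a double bond, C4-O8 rises to a triple bond, and C10-C2 drops to a single bond. The one group that is changed stands on C2, an atom that keeps all its bonding partners and is the direct neighbour of N7, which gives up its bond to C4. In the 2-fluorophenyl member a benzene ring is attached to C2 through a ring carbon, with fluorine on the adjacent ring carbon. In the phenoxy member an oxygen atom links C2 to a benzene ring. The other product is an open chain in which C2 is an imine carbon bearing the changed group, N7 bears its methyl group, and C10 bears the ester group and the ketene unit of C6 and O9.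

The kind of energy and the level stay the same throughout: electronic energy, at B3LYP-D3(BJ)/def2-SVP; the two barriers have the same kind of zero: the reactant at its lowest located minimum; each structure is the one optimised in the gas phase, with the solvent model added by a single-point calculation; at 1.0 kcal/mol or less a gap counts as too close to call. In the gas phase the calculation gives 45.4 kcal/mol for the 2-fluorophenyl member and 42.7 kcal/mol for the phenoxy member; between the two lies a gap of 2.7 kcal/mol, the phenoxy member being the lower. In a conductor-like polarizable continuum model of toluene, the 2-fluorophenyl member has a barrier of 48.7 kcal/mol and the phenoxy member one of 46.1 kcal/mol; the gap is 2.6 kcal/mol, and the lower barrier is the phenoxy member's. The 2-fluorophenyl member's barrier moves by +3.3 kcal/mol from the gas phase to the conductor-like model of toluene, the phenoxy member's by +3.4 kcal/mol; taken as the phenoxy member's barrier less the 2-fluorophenyl member's, the gap is -2.7 kcal/mol in the gas phase and -2.6 kcal/mol in the conductor-like model of toluene, a move of 0.1 kcal/mol. Over 202 counted pairs, made of 139 reactions of this class, barriers move by 2.7 kcal/mol in the median, gaps by 0.4 kcal/mol, each taken without its sign; in eight of ten pairs the gap moves by 0.9 kcal/mol at most; among the 139 pairs with a called gap in the gas phase the order is the same in the conductor-like model of toluene for 134, the other way round for none and too close to call for 5; this pair is among those counted. As for a further pair of this class, what the gap is in the gas phase serves as the estimate in the conductor-like model of toluene, and eight of ten stay within 0.9 kcal/mol of that; a barrier by itself moves by 2.7 kcal/mol in the median, at least twice as far as a gap (0.4 kcal/mol); none of these numbers says how accurate the continuum model is. For this pair the gap's move is 0.1 kcal/mol: within the 0.9 kcal/mol that covers eight cases of ten; the phenoxy member has the lower barrier in the gas phase and in the conductor-like model of toluene alike: the order holds.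

How often such an estimate holds was counted on some computed cases of the class; for further cases it may hold less often.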